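A: Start with the ring as drawn, `C[C:6]1=[CH:3][NH:8][CH2:2][NH:9]1`. It has five atoms. C2 is a methylene carbon held between two nitrogens, N8 and N9, and each of these carries a hydrogen. C6 bears the methyl group and is doubly bonded to C3, which carries one hydrogen and is joined to N8.

B: And the product, `[H]/[N:8]=[CH:3]\[C:6](C)=[NH+:9]/[CH2-:2]`?

A: An open chain. C2-N8 breaks, and nothing new forms. N8-C3 and C6-N9 rise to double bonds, C6-C3 drops to a single bond, and C2 remains attached to N9 alone, drawn with a negative charge beside a positive charge on N9.

B: What would one expect from that, with no numbers at hand?

A: The forecaster reasoned that a full single bond is given up with no new bond to pay for it. It reasoned that a charge-separated open chain should be a poor place to end up compared with the neutral ring. The saddle point should therefore look like the opened chain, with the breaking bond already greatly stretched. The forecaster expected the stretching and the shift of the double bonds to go on continuously, with no resting place between. The barrier, it thought, should lie a little above the cost of the opening itself.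

B: Now the path itself, from the ring toward the open chain. Conventions before anything else.

A: Two of them: energies are given in electronic energy at B3LYP-D3(BJ)/def2-SVP in the gas phase, unless something else is named, and a barrier is counted from the minimum at the reactant end of the path, and bond orders are Wiberg bond orders in the IAO basis.

B: Where does the breaking bond stand at a point near the reactant end?

A: The calculation gives this much: at 25% of the stretch of the path in which the bonds change the electronic energy at B3LYP-D3(BJ)/def2-SVP in the gas phase is 24.5 kcal/mol above the minimum at the reactant end of the path, with C2-N8 at 1.90 Å (bond order 0.82).

B: The thing to watch next is the top of the profile. Where is it?

A: According to the calculation, the transition state comes at 63% of the stretch of the path in which the bonds change. On its position, the blind forecast that the transition state would be late holds: judged by how far the bond changes have come, the transition state is late.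

B: How high is it?

A: The calculation gives a 42.1 kcal/mol barrier in electronic energy above the minimum at the reactant end of the path at B3LYP-D3(BJ)/def2-SVP in the gas phase. On the same geometries it also gives a 49.0 kcal/mol barrier in electronic energy above the minimum at the reactant end of the path at ωB97M-V/def2-TZVP//B3LYP-D3(BJ)/def2-SVP in the gas phase.

B: And the guess for that height?

A: Here the blind forecast of 39.0 kcal/mol for the barrier in electronic energy above the minimum at the reactant end of the path at B3LYP-D3(BJ)/def2-SVP in the gas phase came out 3.1 kcal/mol too low.

B: Look beyond the top, toward the open chain. What are the separation of C2 and N8 and the energy there?

A: In the calculation, at 76% of the stretch of the path in which the bonds change the electronic energy at B3LYP-D3(BJ)/def2-SVP in the gas phase is 40.4 kcal/mol above the minimum at the reactant end of the path, with C2-N8 at 2.47 Å (bond order 0.32).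

B: Is there any pause or second phase on the way?

A: On the course of the path, the blind forecast that the path would run in one stage holds: the path has a single stage.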